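`N=[C:5]=[NH:2].C=[C:4]=[CH:7][CH3:9]`

Student: How much does the barrier of this step move when the level of theory is changed?

Tutor: Start with the ring of six atoms that the reacting atoms form at the saddle point: C5, C4, C7, C9, H9 and N2. The two molecules are `N=[C:5]=[NH:2]` and `C=[C:4]=[CH:7][CH3:9]`, and they give `[H]/N=[C:5](\[C:4](=C)[CH:7]=[CH2:9])[NH2:2]`. Read the changes off the drawn structures. C5-C4 forms and joins the two carbon skeletons. C9-H9 breaks, and N2-H9 forms, so the hydrogen passes from the methyl carbon to nitrogen. C4-C7 drops to a single bond. C7-C9 rises to a double bond. C5-N2 drops to a single bond. All six changes lie around that ring, in the same step.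

The saddle point and the minima on both sides were optimised at B3LYP-D3(BJ)/def2-SVP; each of the other levels is a single point on those geometries. Before any energy, the convention: energies are given in electronic energy at B3LYP-D3(BJ)/def2-SVP in the gas phase, unless something else is named, and a barrier is counted from the separated molecules.

Two questions are open. Which way does the barrier go on leaving the level of the geometries, and by how much? Take the shifts one level at a time. The calculation gives that in electronic energy in the gas phase, the change from B3LYP-D3(BJ)/def2-SVP to M06-2X/def2-TZVP//B3LYP-D3(BJ)/def2-SVP raises the barrier, counted from the separated molecules, by 8.0 kcal/mol. For the other level it gives that in electronic energy in the gas phase, the change from B3LYP-D3(BJ)/def2-SVP to ωB97M-V/def2-TZVP//B3LYP-D3(BJ)/def2-SVP raises the barrier, counted from the separated molecules, by 8.4 kcal/mol.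

Now the barriers themselves, in the same order of levels. At the level of the geometries the calculation gives a 33.1 kcal/mol barrier in electronic energy above the separated molecules at B3LYP-D3(BJ)/def2-SVP in the gas phase. Next it gives a 41.1 kcal/mol barrier in electronic energy above the separated molecules at M06-2X/def2-TZVP//B3LYP-D3(BJ)/def2-SVP in the gas phase. For the remaining level the calculation gives a 41.4 kcal/mol barrier in electronic energy above the separated molecules at ωB97M-V/def2-TZVP//B3LYP-D3(BJ)/def2-SVP in the gas phase.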